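In `C[C:8]#[N+:5][S-:9].C[C:1](c1cccnc1)=[CH2:7]>>C[C:8]1=[N:5][S:9][C@:1](C)(c2cccnc2)[CH2:7]1` I need two new bonds, C8-C7 and S9-C1. Nothing has to break outright. C8-N5 is drawn triple on the left and double on the right. C7-C1 drops to a single bond.

Now I read the ends. C8 holds a methyl group and is joined to N5, and N5 is joined to S9. That chain carries a formal positive charge on N5 and a formal negative charge on S9. On the other partner C7 is a methylene end, and C1 holds a methyl group and a pyridine ring. C8 has to reach C7. S9 has to reach C1. So a ring closes: C8, N5, S9, C1, C7, five atoms round. The product shows no formal charges.

The step drawn here, read from left to right, is a 1,3-dipolar cycloaddition of a nitrile sulfide to an alkene.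

Two things are open. How high is the saddle point above the two separated molecules? How far does that number differ from one level to the next? The saddle point and the minima on both sides were optimised at B3LYP-D3(BJ)/def2-SVP, and I keep those structures throughout. Every other level is a single point on them.

I settle the terms now: the level is B3LYP-D3(BJ)/def2-SVP in the gas phase and the energies are given in electronic energy, unless something else is named; a barrier is counted from the separated molecules. For the saddle point, the calculation finds a barrier in electronic energy above the separated molecules at B3LYP-D3(BJ)/def2-SVP in the gas phase that comes to 3.7 kcal/mol.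

I take the other levels in the order their names suggest. My list opens with a barrier in electronic energy above the separated molecules at B3LYP/6-31G(d)//B3LYP-D3(BJ)/def2-SVP in the gas phase that comes to 13.7 kcal/mol. Next on it stands a barrier in electronic energy above the separated molecules at M06-2X/6-31G(d)//B3LYP-D3(BJ)/def2-SVP in the gas phase that comes to 9.3 kcal/mol. The list closes with a barrier in electronic energy above the separated molecules at M06-2X/def2-TZVP//B3LYP-D3(BJ)/def2-SVP in the gas phase that comes to 11.0 kcal/mol.

What energy separates the two sides of the step? I go down the same list. For the ring against its two starting molecules, I start with a reaction energy in electronic energy between the separate, relaxed molecules of the two sides at B3LYP-D3(BJ)/def2-SVP in the gas phase that comes to -40.8 kcal/mol. The next entry is a reaction energy in electronic energy between the separate, relaxed molecules of the two sides at B3LYP/6-31G(d)//B3LYP-D3(BJ)/def2-SVP in the gas phase that comes to -31.5 kcal/mol. After it I write down a reaction energy in electronic energy between the separate, relaxed molecules of the two sides at M06-2X/6-31G(d)//B3LYP-D3(BJ)/def2-SVP in the gas phase that comes to -44.6 kcal/mol. My last entry for the ring is a reaction energy in electronic energy between the separate, relaxed molecules of the two sides at M06-2X/def2-TZVP//B3LYP-D3(BJ)/def2-SVP in the gas phase that comes to -41.5 kcal/mol.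

Back to the saddle point. How far does each barrier stand from the one at the level of the optimisation? I keep my order.

In electronic energy in the gas phase, the change from B3LYP-D3(BJ)/def2-SVP to B3LYP/6-31G(d)//B3LYP-D3(BJ)/def2-SVP raises the barrier, counted from the separated molecules, by 9.9 kcal/mol. On to the second name. In electronic energy in the gas phase, the change from B3LYP-D3(BJ)/def2-SVP to M06-2X/6-31G(d)//B3LYP-D3(BJ)/def2-SVP raises the barrier, counted from the separated molecules, by 5.5 kcal/mol. One name remains. In electronic energy in the gas phase, the change from B3LYP-D3(BJ)/def2-SVP to M06-2X/def2-TZVP//B3LYP-D3(BJ)/def2-SVP raises the barrier, counted from the separated molecules, by 7.2 kcal/mol.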